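Which groups sit on the reacting atoms in `CS[C:3]1=[C:1](C)[C@:7]2(F)[C:8](=O)[O:5][C@H:6]1[CH:4]=[CH:2]2>>O=[C:8]=[O:5].CS[c:3]1[cH:6][cH:4][cH:2][c:7](F)[c:1]1C`? The step drawn here, read from left to right, is a retro-Diels-Alder loss of carbon dioxide from the bicyclic adduct of a 2-pyrone and an alkyne. You have two bridgehead carbons here. C7 carries a fluorine and is bonded to the carbonyl carbon C8, while C6 carries one hydrogen and is bonded to the ring oxygen O5. What stands next to them? Beside C7 lies C1, with a methyl group, and beside C6 lies C3, with a methylthio group; C1 and C3 share a double bond. C2 and C4 share the other double bond, and each carries one hydrogen. The third bridge is the lactone, made of C8 and O5. Which bonds break? C7-C8 and C6-O5, the two that tie this bridge to the bridgeheads. The bridge leaves as carbon dioxide, and C8-O5 rises to a double bond. New in the other product is the benzene ring of C1, C3, C6, C4, C2 and C7, where C7 bears the fluorine and C6 the hydrogen as ring substituents. Geometries from B3LYP-D3(BJ)/def2-SVP; on them electronic energies in the gas phase, barriers from the reactant at its lowest located minimum. This step's barrier reads 14.9 kcal/mol at B3LYP/def2-SVP and 14.7 kcal/mol at B3LYP-D3(BJ)/def2-SVP, a move by -0.2 kcal/mol. Its class, 357 steps computed alike, has a median of -0.4 kcal/mol for that change, with eight of ten from -0.7 kcal/mol to -0.1 kcal/mol: this step lies inside that span. The barrier at B3LYP/def2-SVP with the class's median added came within 0.3 kcal/mol of the barrier at B3LYP-D3(BJ)/def2-SVP in eight of ten or more of these steps: allow for as much on a next step of the class. With nothing added this step's barriers at B3LYP/def2-SVP and at B3LYP-D3(BJ)/def2-SVP lie 0.2 kcal/mol apart; the sum with the median, 14.5 kcal/mol, is 0.2 kcal/mol off, within the allowance. The 357 steps counted include this step.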